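The bonds to be made and broken are read from the reaction as drawn: `COC/[N:7]=[C:1](\C)[N-:8][N+:5]#[C:2]C>>COC[n:7]1[c:2](C)[n:5][n:8][c:1]1C`. The step drawn here, read from left to right, is a ring closure of an N-imidoyl nitrile imine to a 4H-1,2,4-triazole. C2-N7 is the one bond that has to be made, and it closes the ring; no link between two atoms is broken outright, and what is lost elsewhere is bond multiplicity. The reactant is an open chain running from C2 through N5 and N8 to C1 and on to N7. It carries a formal positive charge on N5 and a formal negative charge on N8. C2 is bound to a methyl group and joined to N5 by a triple bond. C1 bears a second methyl group, has a single bond to N8 and a double bond to N7, and N7 holds the methoxymethyl group through its methylene carbon. The product is an uncharged five-membered ring of three nitrogens and two carbons. Drawn with localised bonds, the ring has C2-N5 as a double bond where the reactant has a triple one. N8-C1 rises to a double bond, and C1-N7 drops to a single bond. N7 has three partners in the ring compound: C1, C2 and the methylene carbon.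

By reaction energy is meant the difference between the reactant and the product, each at its lowest located minimum; both levels are run on one set of geometries, from B3LYP-D3(BJ)/def2-SVP; all energies are electronic energies in the gas phase. From B3LYP-D3(BJ)/def2-SVP to B3LYP-D3(BJ)/def2-TZVP this step's reaction energy goes from -57.0 kcal/mol to -55.2 kcal/mol; the shift is +1.8 kcal/mol. Among the 33 steps counted for this class, the median shift is +1.2 kcal/mol, with eight of ten between +1.0 kcal/mol and +2.2 kcal/mol; this step, one of those counted, lies inside that span. Given a further step of the class, the reaction energy at B3LYP-D3(BJ)/def2-TZVP is estimated as the one at B3LYP-D3(BJ)/def2-SVP plus 1.2 kcal/mol, give or take 1.0 kcal/mol (how far that span reaches from its median); that margin is on the change of level alone. For this step the rule yields -57.0 kcal/mol plus 1.2 kcal/mol, that is -55.8 kcal/mol; the calculation at B3LYP-D3(BJ)/def2-TZVP has -55.2 kcal/mol; the difference, 0.6 kcal/mol, is inside the margin.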